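`COC(=O)[CH:8](C(=O)OC)[CH2:5][S@@:2](C)=[O:3]`

Two methyl ester groups, a hydrogen and a methylene carbon sit on C8 in the step drawn as `COC(=O)[CH:8](C(=O)OC)[CH2:5][S@@:2](C)=[O:3]>>COC(=O)[C:8](C(=O)OC)=[CH2:5].C[S:2][OH:3]`. The step drawn here, read from left to right, is a sulfoxide syn elimination. The reactant `COC(=O)[CH:8]([CH2:5][S@@:2](C)=[O:3])C(=O)OC` is a sulfoxide: the methylene carbon C5 links C8 to the sulfur S2, and S2 carries a methyl group and the oxygen O3 and is a stereocentre as drawn. The hydrogen H8 stands on C8, and O3, the atom that takes it up, stands on S2. H8 passes from C8 to O3: H8-C8 breaks and H8-O3 forms. C5-S2 breaks, which detaches the sulfur from the carbon skeleton. C8-C5 rises to a double bond, and S2-O3 drops to a single bond. One product, `[CH2:5]=[C:8](C(=O)OC)C(=O)OC`, is an alkene in which C8 holds both ester groups and C5 is a methylene end. The other product, `C[S:2][OH:3]`, is a sulfenic acid, in which S2 is bonded to the methyl group and to O3, and O3 bears the former H8. All barriers rest on electronic energies from B3LYP-D3(BJ)/def2-SVP; every barrier is taken from the reactant at its lowest located minimum; every structure stays as optimised in the gas phase; a solvent model changes the energy alone. In the gas phase this step's barrier is 11.8 kcal/mol; in a conductor-like polarizable continuum model of acetonitrile it is 13.3 kcal/mol, and the shift is +1.5 kcal/mol. Across the 127 steps counted in this class, eight of ten shifts lie from +0.8 kcal/mol to +3.0 kcal/mol, around a median of +2.0 kcal/mol; this step belongs to those counted and lies within that span. As for a further step of this class, add 2.0 kcal/mol to the value in the gas phase, and the result estimates that step's barrier in the conductor-like model of acetonitrile; the margin that goes with the estimate is 1.2 kcal/mol, the span's greatest distance from the median; no error of a continuum model is in that margin, only the spread of the shift; the margin of this class is larger than half of its median shift (1.2 kcal/mol against 2.0 kcal/mol): in eight of ten counted steps the barrier shifts the same way, by +0.8 kcal/mol at one end and +3.0 kcal/mol at the other, so the class gives the direction and not the size. For the step at hand, 11.8 kcal/mol plus 2.0 kcal/mol gives 13.8 kcal/mol, while the conductor-like model of acetonitrile gives 13.3 kcal/mol, so that 0.5 kcal/mol lies between the two, inside the margin; the barrier in the gas phase, left as it is, lies 1.5 kcal/mol from the value computed in the conductor-like model of acetonitrile.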